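Start with what the drawing shows: `Clc1cccc([N:4]=[N+:7]=[N-:2])c1.COC(=O)C[C:5]#[CH:1]>>COC(=O)C[c:5]1[n:4](-c2cccc(Cl)c2)[n:7][n:2][cH:1]1`. N4 carries the chlorophenyl ring, N2 is the bare end of the azide, and N7 stands between them. C5 carries a methylene bearing the methyl ester, and C1 carries only a hydrogen. In the product, the chlorophenyl ring on N4 and the side chain on C5 sit on neighbouring ring atoms. N4-C5 and N2-C1 are the two bonds that form.

The step drawn here, read from left to right, is a 1,3-dipolar cycloaddition of an azide to an alkyne.

What has to be known before any number? How hard the step should be, and how much energy it should release. The forecaster expected the contact between the ring on N4 and the side chain on C5 to raise the barrier. The forecaster reasoned that the methylene would insulate the ester from the reacting atoms. The forecaster judged that the chlorine should help only slightly. The forecaster reasoned that an alkyne with no direct conjugating activation should react with an aryl azide only on heating. For the energy released, the forecaster argued that two new sigma bonds should replace pi bonds, and it reasoned that the triazole ring should add further stabilisation. It expected a strongly exothermic step.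

Which barrier should be asked about, though? One saddle point can be quoted as several numbers, and each needs its convention. Unless the sentence names something else, read every energy as electronic energy at ωB97M-V/def2-TZVP on geometries from B3LYP-D3(BJ)/def2-SVP in the gas phase and every barrier as measured from the separated molecules. On that convention, the calculation arrives at a barrier that comes to 16.5 kcal/mol above the separated molecules, in electronic energy at ωB97M-V/def2-TZVP//B3LYP-D3(BJ)/def2-SVP in the gas phase. The blind forecast of 25.0 kcal/mol for the barrier in electronic energy above the separated molecules at ωB97M-V/def2-TZVP//B3LYP-D3(BJ)/def2-SVP in the gas phase came out 8.5 kcal/mol too high.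

How far does zero-point energy move that figure? Included, it brings a barrier that comes to 17.5 kcal/mol above the separated molecules, in electronic energy with zero-point energy at ωB97M-V/def2-TZVP//B3LYP-D3(BJ)/def2-SVP in the gas phase. Enthalpy comes next, with a barrier that comes to 16.9 kcal/mol above the separated molecules, in enthalpy at ωB97M-V/def2-TZVP//B3LYP-D3(BJ)/def2-SVP in the gas phase. And free energy? The harmonic treatment yields a barrier that comes to 31.3 kcal/mol above the separated molecules, in free energy (harmonic, 1 atm) at ωB97M-V/def2-TZVP//B3LYP-D3(BJ)/def2-SVP in the gas phase. Treating the low modes after Grimme yields a barrier that comes to 32.1 kcal/mol above the separated molecules, in free energy (low modes after Grimme, 1 atm) at ωB97M-V/def2-TZVP//B3LYP-D3(BJ)/def2-SVP in the gas phase.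

One choice remains open. A standard state says at what concentration each species is counted, and for dissolved molecules that is a fixed molarity in place of a fixed gas pressure. With that choice, the harmonic treatment gives a barrier that comes to 29.4 kcal/mol above the separated molecules, in free energy (harmonic, 1 M) at ωB97M-V/def2-TZVP//B3LYP-D3(BJ)/def2-SVP in the gas phase. The Grimme treatment gives a barrier that comes to 30.2 kcal/mol above the separated molecules, in free energy (low modes after Grimme, 1 M) at ωB97M-V/def2-TZVP//B3LYP-D3(BJ)/def2-SVP in the gas phase.

Where does the step lead? The path ends with a -65.2 kcal/mol reaction energy between the minima at the two ends of the path, in electronic energy at ωB97M-V/def2-TZVP//B3LYP-D3(BJ)/def2-SVP in the gas phase. The geometry method returns a -63.0 kcal/mol reaction energy between the minima at the two ends of the path, in electronic energy at B3LYP-D3(BJ)/def2-SVP in the gas phase. The separated species show a -73.1 kcal/mol reaction energy between the separate, relaxed molecules of the two sides, in electronic energy at ωB97M-V/def2-TZVP//B3LYP-D3(BJ)/def2-SVP in the gas phase. The blind forecast of -57.0 kcal/mol for the reaction energy in electronic energy between the separate, relaxed molecules of the two sides at ωB97M-V/def2-TZVP//B3LYP-D3(BJ)/def2-SVP in the gas phase came out 16.1 kcal/mol too high.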